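`CC[C:8]1=[C:5](OC)[CH2:2][O:1][C:9](=O)[CH2:3]1`

Notes to self, so I can rebuild this step later. An ethyl group sits on C8 and a methoxy group on C5, and those two carbons share the ring double bond. C2 is a methylene joining C5 to the ring oxygen O1. C3 is a methylene joining C8 to the carbonyl carbon C9. The step as drawn: `CC[C:8]1=[C:5](OC)[CH2:2][O:1][C:9](=O)[CH2:3]1>>CC[C:8]([C:5](OC)=[CH2:2])=[CH2:3].O=[C:9]=[O:1]`.

As drawn, from left to right, this step is a retro-hetero-Diels-Alder loss of carbon dioxide from a 3,6-dihydro-2-pyranone to a diene.

Reading the drawing: C2-O1 and C3-C9 break. C3-C8, C5-C2 and O1-C9 each rise to a double bond, and C8-C5 drops to a single bond.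

The forecaster reasoned that the ring starts with an intact ester group and that the new diene pi bonds would arrive only late along the path. That should make for a demanding step. It reasoned that C2-O1 would be the bond that wants to break first. It expected positive character at C2 to spread over an allyl-like fragment with the methoxy oxygen on its middle carbon. That should ease the climb. For the overall balance, the forecaster reasoned that two ring bonds would be traded for two pi bonds. It expected the strong second carbonyl bond of carbon dioxide and the conjugated enol ether of the diene to count in favour of the products. It assumed that the ester group given up would count against them.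

Now the height of the climb. Unless something else is named, an energy here is an electronic energy at ωB97M-V/def2-TZVP on geometries from B3LYP-D3(BJ)/def2-SVP in the gas phase, and a barrier is counted from the reactant at its lowest located minimum. The calculation finds a 42.6 kcal/mol barrier in electronic energy above the reactant at its lowest located minimum at ωB97M-V/def2-TZVP//B3LYP-D3(BJ)/def2-SVP in the gas phase. The blind forecast of 37.0 kcal/mol for the barrier in electronic energy above the reactant at its lowest located minimum at ωB97M-V/def2-TZVP//B3LYP-D3(BJ)/def2-SVP in the gas phase came out 5.6 kcal/mol too low.

Next, the kinds of energy, one at a time. Zero-point energy gives a 40.7 kcal/mol barrier in electronic energy with zero-point energy above the reactant at its lowest located minimum at ωB97M-V/def2-TZVP//B3LYP-D3(BJ)/def2-SVP in the gas phase. Enthalpy gives a 40.5 kcal/mol barrier in enthalpy above the reactant at its lowest located minimum at ωB97M-V/def2-TZVP//B3LYP-D3(BJ)/def2-SVP in the gas phase. Free energy comes as a 41.4 kcal/mol barrier in free energy (harmonic, 1 atm) above the reactant at its lowest located minimum at ωB97M-V/def2-TZVP//B3LYP-D3(BJ)/def2-SVP in the gas phase. Switching the standard state gives a 41.4 kcal/mol barrier in free energy (harmonic, 1 M) above the reactant at its lowest located minimum at ωB97M-V/def2-TZVP//B3LYP-D3(BJ)/def2-SVP in the gas phase.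

The low-mode treatment after Grimme places each vibration's entropy between that of a harmonic oscillator and that of a free rotor, closer to the rotor the softer the vibration, while zero-point energy and enthalpy stay harmonic. With that treatment the climb is a 41.1 kcal/mol barrier in free energy (low modes after Grimme, 1 atm) above the reactant at its lowest located minimum at ωB97M-V/def2-TZVP//B3LYP-D3(BJ)/def2-SVP in the gas phase. The other standard state gives a 41.1 kcal/mol barrier in free energy (low modes after Grimme, 1 M) above the reactant at its lowest located minimum at ωB97M-V/def2-TZVP//B3LYP-D3(BJ)/def2-SVP in the gas phase.

Then the levels of theory. On the geometries optimised at B3LYP-D3(BJ)/def2-SVP, the saddle point's and those of the minima on both sides, the barrier in electronic energy above the reactant at its lowest located minimum in the gas phase comes to 36.4 kcal/mol at B3LYP-D3(BJ)/def2-SVP, 35.6 kcal/mol at B3LYP-D3(BJ)/6-31G(d), 34.1 kcal/mol at B3LYP-D3(BJ)/def2-TZVP, 41.6 kcal/mol at PBE0-D3(BJ)/def2-SVP and 42.6 kcal/mol at ωB97M-V/def2-TZVP. Now each one against the level that made the geometries. Set against B3LYP-D3(BJ)/def2-SVP, B3LYP-D3(BJ)/6-31G(d)//B3LYP-D3(BJ)/def2-SVP moves the barrier, counted from the reactant at its lowest located minimum, by 0.8 kcal/mol, which counts as about the same, both in electronic energy in the gas phase. Staying with the same functional, set against B3LYP-D3(BJ)/def2-SVP, B3LYP-D3(BJ)/def2-TZVP//B3LYP-D3(BJ)/def2-SVP lowers the barrier, counted from the reactant at its lowest located minimum, by 2.4 kcal/mol, both in electronic energy in the gas phase. Changing the functional, set against B3LYP-D3(BJ)/def2-SVP, PBE0-D3(BJ)/def2-SVP//B3LYP-D3(BJ)/def2-SVP raises the barrier, counted from the reactant at its lowest located minimum, by 5.2 kcal/mol, both in electronic energy in the gas phase.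

Continuum solvent comes last, with two models for each of two solvents. Going from the gas phase to a conductor-like polarizable continuum model of acetonitrile at B3LYP-D3(BJ)/def2-SVP, in electronic energy, lowers the barrier, counted from the reactant at its lowest located minimum, by 3.5 kcal/mol, while going from the gas phase to the SMD (solvation model based on density) continuum model of acetonitrile at B3LYP-D3(BJ)/def2-SVP, in electronic energy, lowers the barrier, counted from the reactant at its lowest located minimum, by 3.0 kcal/mol. Going from the gas phase to a conductor-like polarizable continuum model of toluene at B3LYP-D3(BJ)/def2-SVP, in electronic energy, lowers the barrier, counted from the reactant at its lowest located minimum, by 1.8 kcal/mol, while going from the gas phase to the SMD (solvation model based on density) continuum model of toluene at B3LYP-D3(BJ)/def2-SVP, in electronic energy, lowers the barrier, counted from the reactant at its lowest located minimum, by 1.3 kcal/mol.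

Where the step leads: the path ends with a -4.9 kcal/mol reaction energy in electronic energy between the minima at the two ends of the path at ωB97M-V/def2-TZVP//B3LYP-D3(BJ)/def2-SVP in the gas phase. The geometry's own level has a -5.1 kcal/mol reaction energy in electronic energy between the minima at the two ends of the path at B3LYP-D3(BJ)/def2-SVP in the gas phase. Full separation gives a -2.3 kcal/mol reaction energy in electronic energy between the separate, relaxed molecules of the two sides at ωB97M-V/def2-TZVP//B3LYP-D3(BJ)/def2-SVP in the gas phase. The blind forecast of -2.0 kcal/mol for the reaction energy in electronic energy between the separate, relaxed molecules of the two sides at ωB97M-V/def2-TZVP//B3LYP-D3(BJ)/def2-SVP in the gas phase came out 0.3 kcal/mol too high, which counts as a hit.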